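Student: What actually happens to the bonds in `CC[C@@H:6]1[CH:5]=[CH:8][CH2:3][S@@:4](=O)[O:1]1>>CC/[CH:6]=[CH:5]\[CH:8]=[CH2:3].O=[S:4]=[O:1]`?

Tutor: Start with what the drawing tells us. The ring has six atoms and holds O1 and S4 side by side, and S4 carries a second oxygen outside the ring. C6, bonded to O1, bears an ethyl group and one hydrogen. C3, bonded to S4, is a methylene end. C5 and C8 share the ring's double bond, with C5 attached to C6 and C8 attached to C3.

As drawn, from left to right, this step is a retro-hetero-Diels-Alder loss of sulfur dioxide from a sultine to a diene.

Two bonds break: C3-S4 and C6-O1. C3-C8 and C5-C6 each rise to a double bond, O1-S4 rises to a double bond, and C8-C5 drops to a single bond. That leaves some open questions. Do the two breaking bonds go in one event, or one and then the other? How stretched are they at the saddle point? Does charge pile up on C6 or O1 on the way?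

Take the distances to begin with. The path starts from a C3-S4 distance of 1.85 Å at the reactant end of the path and a C6-O1 distance of 1.44 Å. The saddle point shows C3-S4 at 2.32 Å and C6-O1 at 1.99 Å at the transition state, and there the reacting atoms form a ring of six atoms in an endo shape.

To say how far each bond has come, we need a measure: by bond order is meant the Wiberg bond order in the IAO basis, by charge the IAO charge, at B3LYP-D3(BJ)/def2-SVP. The bond order of C3-S4 at the transition state, 0.38, and that of C6-O1, 0.37, are about the same. On average the two breaking bonds stand at 59% of their change in bond order at the transition state, and the saddle point is central. Along the path the bonds change in one stage, and along the path C6-O1 and C3-S4 change together.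

What about the carbon skeleton at that point? The calculation has a bond order of 1.39 for C3-C8 at the transition state and a bond order of 1.38 for C5-C6, beside a bond order of 1.46 for C8-C5.

Now the charge question. On the oxygen, the path goes from a charge of -0.57 e on O1 at the reactant end of the path to a charge of -0.70 e on O1 at the transition state. On the carbon it left, the path goes from a charge of 0.08 e on C6 at the reactant end of the path to a charge of 0.04 e on C6 at the transition state.

Finally, how high is the climb, and where does it end? Unless something else is named, an energy here is an electronic energy at ωB97M-V/def2-TZVP on geometries from B3LYP-D3(BJ)/def2-SVP in the gas phase, and a barrier is counted from the minimum at the reactant end of the path. The calculation puts the step at a barrier in electronic energy above the minimum at the reactant end of the path at ωB97M-V/def2-TZVP//B3LYP-D3(BJ)/def2-SVP in the gas phase that comes to 29.4 kcal/mol. The step closes with an 8.8 kcal/mol reaction energy in electronic energy between the minima at the two ends of the path at ωB97M-V/def2-TZVP//B3LYP-D3(BJ)/def2-SVP in the gas phase.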